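`O=[c:8]1[o:3][c:5](-c2cccc(-c3ccccc3F)c2)[n:4][s:9]1>>O=[C:8]=[O:3].Fc1ccccc1-c1cccc([C:5]#[N+:4][S-:9])c1`

`CC(=O)c1cccc(-[c:5]2[n:4][s:9][c:8](=O)[o:3]2)c1>>CC(=O)c1cccc([C:5]#[N+:4][S-:9])c1.O=[C:8]=[O:3]`

The two reactions drawn here belong to one class: read from left to right, each is a loss of carbon dioxide from a 1,3,4-oxathiazol-2-one to a nitrile sulfide.

The 2-fluorophenyl member and the acetyl member share one reacting core: a five-membered ring of one oxygen, one nitrogen, one sulfur and two carbons. Within it, O3 links C5 to C8, and N4 and S9 form the other path between the same two carbons. C8 also carries an exocyclic carbonyl oxygen, and C5 carries a benzene ring. In both reactions C5-O3 and S9-C8 break in the same step, and no bond forms between atoms that were apart in the reactant. C8-O3 rises to a double bond, and C8 with its two oxygens leaves as carbon dioxide. The atoms C5, N4 and S9 remain as a chain, drawn with a triple bond from C5 to N4, a positive charge on N4 and a negative charge on S9. This chain stays attached to the benzene ring through C5. The two members differ in one group on that ring, attached at the meta position relative to C5. The 2-fluorophenyl member has a second benzene ring there, with fluorine on the carbon beside the link between the rings. The acetyl member has a methyl ketone there, joined through its carbonyl carbon. In each, the group stands neither on an atom that loses a bond nor next to one, but further off.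

Electronic energy and the level B3LYP-D3(BJ)/def2-SVP hold for every barrier here; the energies in both media rest on the geometries optimised in the gas phase; two barriers that lie 1.0 kcal/mol or less apart count as too close to call; both members' barriers are counted from the reactant at its lowest located minimum.

In the gas phase, the 2-fluorophenyl member has a barrier of 33.6 kcal/mol and the acetyl member one of 34.7 kcal/mol; the gap is 1.1 kcal/mol, and the lower barrier is the 2-fluorophenyl member's.

In a conductor-like polarizable continuum model of toluene one finds a barrier of 33.1 kcal/mol for the 2-fluorophenyl member and of 34.0 kcal/mol for the acetyl member; the gap, 0.9 kcal/mol, is too close to call.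

Going from the gas phase to the conductor-like model of toluene, the barrier of the 2-fluorophenyl member moves by -0.5 kcal/mol, that of the acetyl member by -0.7 kcal/mol: the gap (the acetyl member's barrier less the 2-fluorophenyl member's) goes from +1.1 kcal/mol to +0.9 kcal/mol and so moves by 0.2 kcal/mol.

Across 189 counted pairs of 157 reactions in this class, the median size of a barrier's move is 0.5 kcal/mol, that of a gap's move 0.3 kcal/mol; 0.6 kcal/mol or less holds for eight of ten gaps; counted over the 73 pairs whose gap is called in the gas phase: the same order in the conductor-like model of toluene in 63, the other order in none, too close to call in 10; this pair is one of those counted.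

When a further pair of the class is taken up, the gap in the gas phase stands for the gap in the conductor-like model of toluene, give or take 0.6 kcal/mol in eight cases of ten; against a gap's 0.3 kcal/mol, a barrier's own median move is 0.5 kcal/mol: more, but not twice as much; how true the continuum model is lies outside these numbers.

For this pair the gap's move is 0.2 kcal/mol: within the 0.6 kcal/mol of eight in ten; the pair's order, called in the gas phase, comes too close to call in the conductor-like model of toluene.

How often such an estimate holds was counted on some computed cases of the class; for further cases it may hold less often.

With the geometries unchanged, a better level, ωB97M-V/def2-TZVP, gives gas-phase barriers of 41.1 kcal/mol for the 2-fluorophenyl member and 42.3 kcal/mol for the acetyl member.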